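Let us put the whole step on the board and read it slowly: `CS(=O)(=O)/[CH:8]=[CH:5]/[CH:4]=[CH2:9].FC[CH:2]=[O:7]>>CS(=O)(=O)[C@@H:8]1[CH:5]=[CH:4][CH2:9][O:7][C@H:2]1CF`. We start with the groups on the reacting atoms. The methylsulfonyl group stands on C8, at one end of the four-carbon chain, and the far end, C9, is a bare methylene end. In the other molecule, C2 carries the fluoromethyl group and a hydrogen, and O7 is the carbonyl oxygen.

As drawn, from left to right, this step is a hetero-Diels-Alder reaction of a diene with a heterodienophile.

Now we compare the two sides of the arrow. C8-C2 forms and C9-O7 forms, so two new bonds link the partners and a six-membered ring closes, with O7 as its one oxygen. C5-C4 rises to a double bond. C8-C5 drops to a single bond, C4-C9 drops to a single bond, and C2-O7 drops to a single bond.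

The saddle point and the minima on both sides are optimised at B3LYP-D3(BJ)/def2-SVP. At the saddle point, the reacting atoms form a ring of six atoms, and the shape is exo.

That leaves us with three questions. How high is the barrier? What is the energy of the reaction? And how far does the barrier differ from one level to another for this one saddle point?

The level is B3LYP-D3(BJ)/def2-SVP in the gas phase, the energies are given in electronic energy and a barrier is counted from the separated molecules, unless something else is named.

For the first question, the calculation finds an 11.9 kcal/mol barrier at B3LYP-D3(BJ)/def2-SVP in the gas phase, in electronic energy, above the separated molecules. For the second, we write down a reaction energy of -35.1 kcal/mol at B3LYP-D3(BJ)/def2-SVP in the gas phase, in electronic energy, between the separate, relaxed molecules of the two sides.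

Next we keep this set of structures and run single points at other levels, starting with B3LYP/6-31G(d). Here the saddle point comes out with a 22.6 kcal/mol barrier at B3LYP/6-31G(d)//B3LYP-D3(BJ)/def2-SVP in the gas phase, in electronic energy, above the separated molecules. Beside it on the board goes a reaction energy of -23.5 kcal/mol at B3LYP/6-31G(d)//B3LYP-D3(BJ)/def2-SVP in the gas phase, in electronic energy, between the separate, relaxed molecules of the two sides. We note the shift as well: from B3LYP-D3(BJ)/def2-SVP to B3LYP/6-31G(d)//B3LYP-D3(BJ)/def2-SVP the barrier, counted from the separated molecules, rises by 10.7 kcal/mol; both barriers are in electronic energy in the gas phase.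

The remaining level is ωB97X-D/def2-SVP. The single point on the saddle point yields a 17.1 kcal/mol barrier at ωB97X-D/def2-SVP//B3LYP-D3(BJ)/def2-SVP in the gas phase, in electronic energy, above the separated molecules. For the two sides of the arrow, we write a reaction energy of -39.3 kcal/mol at ωB97X-D/def2-SVP//B3LYP-D3(BJ)/def2-SVP in the gas phase, in electronic energy, between the separate, relaxed molecules of the two sides. Against the geometry's own level, from B3LYP-D3(BJ)/def2-SVP to ωB97X-D/def2-SVP//B3LYP-D3(BJ)/def2-SVP the barrier, counted from the separated molecules, rises by 5.2 kcal/mol; both barriers are in electronic energy in the gas phase. Outside that comparison, ωB97M-V/def2-TZVP, which benchmarks usually find more accurate, gives this step a barrier of 21.5 kcal/mol and a reaction energy of -31.2 kcal/mol on the same geometries.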